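Two bonds have to break in `COC(=O)[C:2]1=[C:4](c2ccc(Cl)cc2)[C@H:3]2O[C@@H:9]1[CH:8]=[CH:6]2>>COC(=O)[C:2]#[C:4]c1ccc(Cl)cc1.o1[cH:3][cH:6][cH:8][cH:9]1`, C3-C4 and C9-C2, and no bond has to be made between atoms that start out unbonded. The rest is a change of order along the remaining carbons. C2-C4 rises to a triple bond. C3-C6 and C8-C9 each rise to a double bond. C6-C8 drops to a single bond.

What does the reactant look like as drawn? Six carbons, C2, C4, C3, C6, C8 and C9, make up a six-membered ring, and one oxygen bridges C3 and C9. That bridge divides the skeleton into two five-membered rings, each holding the oxygen: one runs through C4 and C2, the other through C6 and C8. C2 bears the ester group, C4 bears the chlorophenyl group, and C3, C6, C8 and C9 each bear one hydrogen.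

What becomes of each part? The ring through C6 and C8 keeps all five of its atoms and leaves as the furan `[cH:8]1[cH:6][cH:3]o[cH:9]1`, with the oxygen still bonded to C3 and C9. C2 and C4 leave with their substituents as the alkyne `COC(=O)[C:2]#[C:4]c1ccc(Cl)cc1`. At the bridgeheads the count of bonds stays balanced: C3 gives up C4 and takes a second bond to C6, and C9 gives up C2 and takes a second bond to C8. C3 and C9 are stereocentres in the reactant, and neither product has a stereocentre. Read in this direction, the step is a retro-Diels-Alder reaction.

How high is the pass between the bicycle and its two fragments? No structure was relaxed in a solvent: each number there rests on single points at the gas-phase geometries and is set against the gas phase; energies are electronic, at B3LYP-D3(BJ)/def2-SVP, the barrier counted from the minimum at the reactant end of the path; 0.5 kcal/mol or less counts as about the same. The calculation finds a barrier of 35.6 kcal/mol in the gas phase for this fragmentation.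

The ester group stays on C2 and the chlorophenyl group stays on C4 in the alkyne. In acetonitrile the conductor-like model raises the barrier by 0.1 kcal/mol and SMD raises it by 0.7 kcal/mol: the first counts as about the same as in the gas phase. In toluene the conductor-like model raises the barrier by 0.1 kcal/mol and SMD raises it by 0.6 kcal/mol: the first counts as about the same as in the gas phase. Between the two solvents in the conductor-like model the barrier differs by 0.0 kcal/mol, which counts as about the same.

Charges are IAO charges. The labelled atoms are, as drawn, the six ring carbons C2, C3, C4, C6, C8 and C9, and the bonds that change at them are C3-C4 and C9-C2, which break, C3-C6 and C8-C9, which rise to double bonds, C2-C4, which rises to a triple bond, and C6-C8, which drops to a single bond. The labelled atoms bear about as much charge, whatever its sign, at the transition state as at the reactant end of the path. In every 100 steps computed alike whose labelled atoms bear about as much charge, signs aside, at the transition state, acetonitrile in the conductor-like model lowers the barrier in 46, raises it in 18 and leaves it about the same in 36: this step belongs to the 36 with about the same barrier; in SMD acetonitrile raises this step's barrier.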